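Bonds made and broken in `O=[C:1]1[O:7][CH2:2][C@@H:9]1Cl>>O=[C:1]=[O:7].Cl[CH:9]=[CH2:2]`, by label: C9-C1 breaks and C2-O7 breaks. The step drawn here, read from left to right, is a loss of carbon dioxide from a beta-lactone ([2+2] cycloreversion to an alkene). C9-C2 rises to a double bond, and O7-C1 rises to a double bond. The reactant `O=[C:1]1[O:7][CH2:2][C@@H:9]1Cl` is a four-membered ring of three carbons and one oxygen. Its connections: C1 is the carbonyl carbon, bonded to O7 and C9, and the methylene carbon C2 links O7 to C9. C9 bears the chlorine and one hydrogen, and it is the stereocentre of the drawing. On the product side, `O=[C:1]=[O:7]` is carbon dioxide, with C1 double-bonded to O7 and to the old carbonyl oxygen. The other product, `[CH2:2]=[CH:9]Cl`, is vinyl chloride, with the chlorine on C9 and C2 as the methylene end; C9 is no stereocentre there. Both levels are run on one set of geometries, from B3LYP-D3(BJ)/def2-SVP; each reaction energy is taken between the separate, relaxed molecules of the two sides; the comparison is of electronic energies in the gas phase. For this step the calculation gives a reaction energy of -15.4 kcal/mol at M06-2X/def2-TZVP and of -14.2 kcal/mol at ωB97M-V/def2-TZVP; the shift is +1.2 kcal/mol. In this class, with 172 steps counted, the shift has a median of +1.9 kcal/mol, eight of ten from +1.2 kcal/mol to +2.3 kcal/mol; among those counted, this step lies at the lower end of that span. Given a further step of the class, the reaction energy at ωB97M-V/def2-TZVP is estimated as the one at M06-2X/def2-TZVP plus 1.9 kcal/mol, usually to within 0.7 kcal/mol, that span's farthest reach from its median; such a margin covers the move from one level to the other and says nothing of the error left at the second. Worked on this step, -15.4 kcal/mol plus 1.9 kcal/mol makes -13.5 kcal/mol, where ωB97M-V/def2-TZVP gives -14.2 kcal/mol, 0.7 kcal/mol away, inside the margin.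

How often such an estimate holds was counted on some computed cases of the class; for further cases it may hold less often.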